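I start with the drawing: `Clc1ccc([CH:2]=[N+:1]=[N-:3])cc1.c1coc([C:9]#[CH:7])c1>>Clc1ccc([C@H:2]2[N:1]=[N:3][CH:7]=[C:9]2c2ccco2)cc1`. On the left, C2 carries one hydrogen and a para-chlorophenyl ring. C2 is double-bonded to N1, which bears the formal plus charge, and N1 is double-bonded to N3, which bears the formal minus charge. In the other molecule, C9 carries a furan ring and C7 carries one hydrogen, with a triple bond between them. Now the right side. Two bonds form: C2-C9 and N3-C7. The product holds a five-membered ring of C2, N1, N3, C7 and C9. C2-N1 drops to a single bond. C9-C7 is triple on the left and double on the right. C2 keeps its hydrogen and its aryl ring. The furan ring stands on C9, so the two aryl groups sit on neighbouring ring carbons.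

As drawn, from left to right, this step is a 1,3-dipolar cycloaddition of a diazo compound to an alkyne.

Before any number, I go through the blind forecast. The forecaster reasoned that neither partner carried a strong activating group. It expected the aryl group on C2 to make the dipole somewhat less reactive. It expected the furan ring to help the carbon-carbon bond formation a little. The forecaster judged that the barrier would get no strong help from either partner. The forecaster reasoned that pi bonds would give way to sigma bonds in a stable ring. It expected an exothermic step with the aryl conjugation partly preserved.

Now the energies. The level is ωB97M-V/def2-TZVP//B3LYP-D3(BJ)/def2-SVP in the gas phase, the energies are given in electronic energy and a barrier is counted from the separated molecules, unless something else is named. In the calculation, the bare climb to the saddle point is a barrier that comes to 13.7 kcal/mol above the separated molecules, in electronic energy at ωB97M-V/def2-TZVP//B3LYP-D3(BJ)/def2-SVP in the gas phase. The blind forecast of 15.0 kcal/mol for the barrier in electronic energy above the separated molecules at ωB97M-V/def2-TZVP//B3LYP-D3(BJ)/def2-SVP in the gas phase came out 1.3 kcal/mol too high, which counts as a hit.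

I move on one kind of energy at a time. Zero-point energy comes next, and I write down a barrier that comes to 14.6 kcal/mol above the separated molecules, in electronic energy with zero-point energy at ωB97M-V/def2-TZVP//B3LYP-D3(BJ)/def2-SVP in the gas phase. Enthalpy gives a barrier that comes to 14.2 kcal/mol above the separated molecules, in enthalpy at ωB97M-V/def2-TZVP//B3LYP-D3(BJ)/def2-SVP in the gas phase. The barrier, counted from the separated molecules, moves by 0.5 kcal/mol when enthalpy takes the place of electronic energy at B3LYP-D3(BJ)/def2-SVP in the gas phase: the two values count as about the same. Harmonic free energy gives a barrier that comes to 26.9 kcal/mol above the separated molecules, in free energy (harmonic, 1 atm) at ωB97M-V/def2-TZVP//B3LYP-D3(BJ)/def2-SVP in the gas phase. The barrier, counted from the separated molecules, rises by 13.2 kcal/mol when free energy (harmonic, 1 atm) takes the place of electronic energy at B3LYP-D3(BJ)/def2-SVP in the gas phase.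

The soft vibrations need a decision. The treatment of low modes after Grimme gives each vibration an entropy between that of a harmonic oscillator and that of a free rotor, closer to the rotor the softer the vibration, while zero-point energy and enthalpy stay harmonic. That treatment gives a barrier that comes to 28.4 kcal/mol above the separated molecules, in free energy (low modes after Grimme, 1 atm) at ωB97M-V/def2-TZVP//B3LYP-D3(BJ)/def2-SVP in the gas phase.

One question stays open: the standard state. I switch it and write down a barrier that comes to 25.0 kcal/mol above the separated molecules, in free energy (harmonic, 1 M) at ωB97M-V/def2-TZVP//B3LYP-D3(BJ)/def2-SVP in the gas phase. With the low modes after Grimme, the same switch gives a barrier that comes to 26.5 kcal/mol above the separated molecules, in free energy (low modes after Grimme, 1 M) at ωB97M-V/def2-TZVP//B3LYP-D3(BJ)/def2-SVP in the gas phase.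

Now I ask where the step leads. The path closes with a reaction energy of -48.4 kcal/mol between the minima at the two ends of the path, in electronic energy at ωB97M-V/def2-TZVP//B3LYP-D3(BJ)/def2-SVP in the gas phase. The geometry level gives a reaction energy of -43.7 kcal/mol between the minima at the two ends of the path, in electronic energy at B3LYP-D3(BJ)/def2-SVP in the gas phase. The two sides show a reaction energy of -56.4 kcal/mol between the separate, relaxed molecules of the two sides, in electronic energy at ωB97M-V/def2-TZVP//B3LYP-D3(BJ)/def2-SVP in the gas phase. The blind forecast of -40.0 kcal/mol for the reaction energy in electronic energy between the separate, relaxed molecules of the two sides at ωB97M-V/def2-TZVP//B3LYP-D3(BJ)/def2-SVP in the gas phase came out 16.4 kcal/mol too high.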